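`C[c:8]1[c:2](N)o[cH:6][c:3]1N`

One group changes between the two furans: the substituent on C2 is an amino group in `C[c:8]1[c:3](N)[cH:6]o[c:2]1N` and a hydroxy group in `C[c:8]1[c:3](N)[cH:6]o[c:2]1O`. Everything else is the same in both: the methyl group on C8, the amino group on C3, the lone hydrogen on C6, the ring oxygen between C2 and C6.

Where does the changed group sit relative to the action? Reading the labelled reaction of the amino member, `C[c:8]1[c:2](N)o[cH:6][c:3]1N>>C[C:8]1=[C:3](N)[CH:6]2O[C:2]21N`, the one new bond is C2-C6, which forms across the ring. C2 and C6 are both already bonded to the ring oxygen, so closing C2-C6 makes a three-membered ring of C2, C6 and that oxygen, fused to a four-membered carbon ring made of C2, C8, C3 and C6. The hydroxy member does the same thing and ends at `CC1=C(N)C2OC12O`. The varied group therefore stands directly on an atom that takes on a new bond.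

The open questions, written down for myself. How high is the climb for a furan folding into this bicycle? Which way does the swap on C2 move it? How far along is C2-C6 at the top in each member? Where does each step end?

A note on conventions: unless something else is named, an energy here is an electronic energy at ωB97M-V/def2-TZVP on geometries from B3LYP-D3(BJ)/def2-SVP in the gas phase, and a barrier is counted from the minimum at the reactant end of the path. For the effect of the swap, the calculation says that going from the amino member to the hydroxy member raises the barrier in electronic energy above the minimum at the reactant end of the path at ωB97M-V/def2-TZVP//B3LYP-D3(BJ)/def2-SVP in the gas phase by 2.3 kcal/mol, from 76.0 kcal/mol to 78.3 kcal/mol.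

Now the transition states, one member beside the other. The group stands on C2. C2-C6 is the bond to ask about. For what follows, the bond orders are of Wiberg's kind, in the IAO basis, at B3LYP-D3(BJ)/def2-SVP. From the calculation, the share of its change in bond order that C2-C6 has made at the transition state of the amino member, 48%, and that at the transition state of the hydroxy member, 48%, are about the same. On the position along the path, the transition state is central in both members.

Next, the end points of the two steps, meaning the bicyclic products against their furans. Here the calculation finds that the reaction energy in electronic energy between the minima at the two ends of the path at ωB97M-V/def2-TZVP//B3LYP-D3(BJ)/def2-SVP in the gas phase for the amino member, 57.0 kcal/mol, and that for the hydroxy member, 56.1 kcal/mol, are about the same.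

Finally, a look at the barriers as the geometry's own method sees them, kept for my own reference. For the compound with nitrogen on C2 the calculation gives a 77.7 kcal/mol barrier in electronic energy above the minimum at the reactant end of the path at B3LYP-D3(BJ)/def2-SVP in the gas phase for the amino member. For the compound with oxygen on C2 it gives an 80.6 kcal/mol barrier in electronic energy above the minimum at the reactant end of the path at B3LYP-D3(BJ)/def2-SVP in the gas phase for the hydroxy member.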